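The bonds to be made and changed are read from `COC[C:4](COC/[CH:3]=[CH:2]/[CH:6]=[CH2:9])=[CH2:8]>>COC[C@@:4]12COC[C@H:3]1[CH:2]=[CH:6][CH2:9][CH2:8]2`: C9-C8 forms, C3-C4 forms, C6-C2 rises to a double bond, and C9-C6, C2-C3 and C8-C4 each drop to a single bond. Nothing breaks outright in the drawing: every pair of atoms joined in the reactant stays joined in the product.

The reactant `[CH2:9]=[CH:6]/[CH:2]=[CH:3]/COC[C:4](=[CH2:8])COC` is one open chain, and every carbon that takes part belongs to it. C3, C2, C6 and C9 make up a conjugated diene, in which C2-C3 and C9-C6 are the double bonds. C9 is the methylene end of this diene, and C3 carries the tether. C4 and C8 make up a separate alkene: C8 is a methylene end, and C4 carries a methoxymethyl group as well as the tether. The tether runs from C4 through a methylene group, an oxygen atom and a second methylene group to C3. The diene and the alkene therefore belong to one molecule, and the reaction as drawn is an intramolecular Diels-Alder cycloaddition.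

The product `COC[C@:4]12[CH2:8][CH2:9][CH:6]=[CH:2][C@@H:3]1COC2` has two rings that share C3-C4. The five-membered ring holds C3, C4, the two tether methylene groups and the oxygen atom. The six-membered ring holds C3, C2, C6, C9, C8 and C4, and its one double bond is C6-C2. C8 and C9 are now ring methylene groups joined to each other. C4 has four carbon neighbours, and the methoxymethyl group stays on it with no bond change of its own. C3 keeps one hydrogen, and both C3 and C4 are drawn as stereocentres. The saddle point that links these two structures has the trans shape, and the question now is how high it lies.

Each number in a solvent rests on single points at the gas-phase geometries, in electronic energy at B3LYP-D3(BJ)/def2-SVP, and is set against the gas phase; the barrier is counted from the minimum at the reactant end of the path; up to 0.5 kcal/mol counts as about the same. The calculation gives a barrier of 19.6 kcal/mol in the gas phase. In acetonitrile the conductor-like model lowers the barrier by 0.4 kcal/mol and SMD lowers it by 0.7 kcal/mol: the first counts as about the same as in the gas phase. In toluene the conductor-like model lowers the barrier by 0.2 kcal/mol and SMD lowers it by 0.5 kcal/mol: both count as about the same as in the gas phase. Between the two solvents in the conductor-like model the barrier differs by 0.2 kcal/mol, which counts as about the same. Charges are IAO charges. The labelled atoms are, as drawn, the diene carbons C3, C2, C6 and C9 and the alkene carbons C4 and C8: at them C9-C8 and C3-C4 form, C6-C2 rises to a double bond, and C9-C6, C2-C3 and C8-C4 each drop to a single bond. The labelled atoms bear about as much charge, whatever its sign, at the transition state as at the reactant end of the path: within 0.10 e. Of every 100 of the 8,461 steps computed alike whose labelled atoms bear about as much charge, signs aside, at the transition state, within 0.10 e, acetonitrile in the conductor-like model lowers the barrier in 54, leaves it about the same in 33 and raises it in 13: this step is one of the 33 with about the same barrier; in SMD acetonitrile lowers this step's barrier.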